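A: Here is the step as drawn: `c1(nc(cc2ccc[n:8]c21)[C@H]1CC[C@H](C(O)=O)CC1)-c1cc(ccc1)Cl.[Cl:5][CH2:2]C(=O)NC>>c1cc2cc([C@H]3CC[C@H](C(O)=O)CC3)nc(c2[n+:8]([CH2:2]C(=O)NC)c1)-c1cc(Cl)ccc1.[Cl-:5]`. C2 is a methylene carbon bonded to Cl5 and to the amide carbonyl. N8 is a ring nitrogen of the fused bicycle, and the fusion carbon next to N8 is bonded to the carbon carrying the chlorophenyl group.

B: Which bonds change?

A: N8-C2 forms and C2-Cl5 breaks. As drawn, the step is an SN2 attack on an alkyl halide by the ring nitrogen of a pyridine-type heteroarene.

B: What should one expect from the structures alone?

A: The forecaster reasoned that the separation of charge would be paid for by the attraction within the developing ion pair. The forecaster expected the chloride to move out from C2 before N8 came close enough to make up for it. The carbonyl next to C2 should help, and the amide hydrogen might lean toward the chloride.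

B: And what would work against that?

A: The forecaster judged N8 weakly basic, and it thought the neighbouring carbon with the chlorophenyl ring would obstruct the approach of C2. Contacts between the partners should be partly given up at the saddle point. The forecaster concluded that these would cancel part of that help in the barrier. It expected C2-Cl5 stretched beyond its normal length and N8-C2 fairly formed at the saddle point.

B: How long are the two bonds at the transition state?

A: The optimised structure has 1.89 Å for N8-C2 and 2.42 Å for C2-Cl5 in the transition structure. Beside it stand C2-Cl5 at 1.79 Å at the path's start and N8-C2 at 1.48 Å at the product end.

B: Take the forming bond.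

A: The blind guess of 2.00 Å for N8-C2 at the transition state was 0.11 Å too long. On the leaving side, the guess of 2.35 Å for C2-Cl5 came out 0.07 Å too short.

B: What do the bond orders say?

A: GFN2-xTB yielded the Wiberg bond orders and the charges. The saddle point carries a bond order of 0.48 for N8-C2 in the transition structure and a bond order of 0.39 for C2-Cl5.

B: Which partner gives electrons?

A: The substrate has given up charge at the saddle point, and the chloroacetamide has taken up charge at the transition state.

B: How high is the climb?

A: Coordinates and energies were taken from OrbMol v2, which is a neural network potential. Counting starts at the partners' complex, with gas-phase electronic energy, save where noted. The calculation gives a barrier of 42.0 kcal/mol. The blind guess of 27.0 kcal/mol for the barrier was 15.0 kcal/mol too low. The path was followed from one starting conformer. The potential stands in for ωB97M-V with def2-TZVPD.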